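Which bonds have to be made and broken in `C/[N:4]=[N+:5](\C)[N-:2]C(=O)C(F)(F)F.c1cc([C:3]#[CH:7])co1>>C[N:4]1[N:5](C)[N:2](C(=O)C(F)(F)F)[CH:7]=[C:3]1c1ccoc1`, and what barrier does the step have?

As drawn, from left to right, this step is a 1,3-dipolar cycloaddition of an azimine to an alkyne.

N4-C3 and N2-C7 have to be made: these are the two new bonds of the step. As drawn, no bond breaks. N4-N5 drops to a single bond, and C3-C7, a triple bond in the alkyne, becomes a double bond. N5-N2 is drawn as a single bond on both sides of the arrow.

The azimine `C/[N:4]=[N+:5](\C)[N-:2]C(=O)C(F)(F)F` is an open chain of three nitrogens, N4, N5 and N2. N4 carries a methyl group and is doubly bonded to N5. N5, the middle nitrogen, carries a methyl group of its own and the formal positive charge. N2 carries the formal negative charge and a carbonyl group, whose carbon bears a trifluoromethyl group. The two ends of the chain, N4 and N2, are the atoms that take up the new bonds; N5 takes no new partner.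

The alkyne `[CH:7]#[C:3]c1ccoc1` has a terminal triple bond. C7 is the end carbon and carries a hydrogen. C3 is the inner carbon and carries the furan ring. That ring has five ring atoms, one of them oxygen, and its link to the alkyne runs through a ring carbon with one carbon between it and the oxygen.

The product `C[N:4]1[C:3](c2ccoc2)=[CH:7][N:2](C(=O)C(F)(F)F)[N:5]1C` has a new ring through N4, N5, N2, C7 and C3, and no formal charges. In it C3 bears the furan ring and N4, and C7 bears its hydrogen and N2.

Gas phase, electronic energies, barriers from the separated molecules; the geometries come from B3LYP-D3(BJ)/def2-SVP.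

14.2 kcal/mol at M06-2X/def2-TZVP, 12.4 kcal/mol at ωB97M-V/def2-TZVP: this step's barrier moves by -1.8 kcal/mol between the two.

Eight of ten of the 255 steps of its class computed alike show a move between -1.7 kcal/mol and -0.2 kcal/mol, with a median of -0.9 kcal/mol: this step lies under the lower end of that span.

A next step of this class computed alike: its barrier at M06-2X/def2-TZVP plus the class's median, give or take 0.8 kcal/mol, is what to expect at ωB97M-V/def2-TZVP: it held in eight of ten or more of these steps.

On this step itself 14.2 kcal/mol with the median added gives 13.3 kcal/mol, 0.9 kcal/mol from the 12.4 kcal/mol at ωB97M-V/def2-TZVP: outside that allowance.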